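`CCOC(=O)[C:2]([CH:8]=[O:6])=[C:5](C)[CH3:1]`

What sits at the reacting atoms as drawn? C2 carries an ethyl ester group and a formyl group, whose carbon is C8 and whose oxygen is O6. C2 is double-bonded to C5, and C5 carries two methyl groups. One of these is C1, and H1 is one of its three hydrogens. The reaction as drawn is `CCOC(=O)[C:2]([CH:8]=[O:6])=[C:5](C)[CH3:1]>>CCOC(=O)/[C:2](=[CH:8]/[OH:6])[C:5](C)=[CH2:1]`.

The step drawn here, read from left to right, is a [1,5] sigmatropic shift of hydrogen from a methyl group, cis to the carbonyl group, to the oxygen of an enone or enal, giving a dienol.

Which bonds change, and between which atoms? The H1-C1 bond breaks and the H1-O6 bond forms. Along the chain that links C1 to O6, C1-C5 rises to a double bond, C5-C2 drops to a single bond, C2-C8 rises to a double bond, and C8-O6 drops to a single bond.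

What is new in the product? O6 now bears the former H1 as a hydroxyl group on C8, and C1 is a methylene end on C5.

Both barriers count from the reactant at its lowest located minimum, at B3LYP-D3(BJ)/def2-SVP in the gas phase, with geometries and harmonic frequencies of that level; in this class one molecule passes through the saddle point. The energy that vibrations keep at absolute zero, the zero-point energy, differs between starting point and saddle point: that difference is added to the electronic barrier. In electronic energy the barrier is 22.0 kcal/mol, with zero-point energy 19.5 kcal/mol: this step's correction comes to -2.5 kcal/mol. Counted over 225 of the class's steps, the correction has a median of -2.6 kcal/mol; the middle four fifths reach from -2.8 kcal/mol to -2.5 kcal/mol; the step told here lies at the upper end of that range. The electronic barrier of a further step, lowered by 2.6 kcal/mol, estimates the barrier with zero-point energy; the margin, 0.2 kcal/mol, was enough for at least four in five counted steps. The rule's answer for this step is 19.4 kcal/mol, the calculated barrier 19.5 kcal/mol; they part by 0.1 kcal/mol: inside the margin.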